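`CS[C:5](=[S:1])[O:6][C:8]1(C#N)CCCC[CH2:7]1`

Take the bonds H7-S1, H7-C7 and C8-O6, and ask of each one: made or broken? You answer that from the reaction itself: `CS[C:5](=[S:1])[O:6][C:8]1(C#N)CCCC[CH2:7]1>>CS[C:5]([SH:1])=[O:6].N#C[C:8]1=[CH:7]CCCC1`. As drawn, from left to right, this step is a Chugaev elimination.

What do you have on the left? One molecule, built on a cyclohexane ring. Ring carbon C8 carries a cyano group and O6, and its neighbour C7 carries H7. O6 links C8 to C5, and C5 has a double bond to S1 and also bears a methylthio group. What do you have on the right? Two molecules. One is a cyclohexene whose cyano group stands on C8, with C7 as the other carbon of the alkene. The other is built around C5, which carries O6, S1 and the methylthio group, and you find the former H7 on S1.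

Now take the three bonds in turn. H7-S1 forms, H7-C7 breaks and C8-O6 breaks: H7 passes from C7 to S1, and O6 leaves C8. C7-C8 rises to a double bond, O6-C5 rises to a double bond, and C5-S1 drops to a single bond. Where do the reacting atoms meet? S1, C5, O6, C8, C7 and H7 form a ring of six atoms at the transition state.

All energies are electronic energies in the gas phase; each reaction energy is taken between the separate, relaxed molecules of the two sides; the geometries come from B3LYP-D3(BJ)/def2-SVP and stay the same at both levels. This step's reaction energy is -4.6 kcal/mol at B3LYP/def2-SVP and 4.0 kcal/mol at B3LYP-D3(BJ)/def2-SVP; the shift is +8.6 kcal/mol; the reaction energy's sign turns between the two levels. Among the 224 steps counted for this class, shifts run from +5.5 kcal/mol to +10.0 kcal/mol in eight cases of ten, with a median of +7.8 kcal/mol; this step is not among those counted; it lies inside that span. On a further step of the class, its reaction energy at B3LYP/def2-SVP plus 7.8 kcal/mol stands for the one at B3LYP-D3(BJ)/def2-SVP, allowing 2.3 kcal/mol, that span's farthest reach from its median; that margin is on the change of level alone. On this step: -4.6 kcal/mol plus 7.8 kcal/mol gives 3.2 kcal/mol, where B3LYP-D3(BJ)/def2-SVP gives 4.0 kcal/mol, a gap of 0.8 kcal/mol, inside the margin; the rule aside, 8.6 kcal/mol separates the value at B3LYP/def2-SVP from the value at B3LYP-D3(BJ)/def2-SVP.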